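On seeing `C[O:1][CH2:9][C:6]1(C)C[CH2:5]1>>C[O:1][C:6]1(C)C[CH2:5][CH2:9]1`, the forecaster thought of a ring expansion. What can be read off the drawing comes next. The reactant holds a three-membered ring of C6, C5 and one unlabelled carbon. C6 also bears a methyl group and the arm C9, and C9 bears the methoxy oxygen O1. In the product, C6 bears that methyl group and O1, and the ring has four members, with C9 inside it. So two bonds form, C9-C5 and O1-C6, and two break, C6-C5 and O1-C9.

What would somebody make of that with no computer at hand? The forecaster pictured a bridged transition state. In it the oxygen would sit between C9 and C6, and C5 would be shared by C6 and C9. The forecaster reasoned that the oxygen must travel with its electron pair while the carbon framework shifts the opposite way. It argued that this bridge would have no real cation to support it, so the barrier should be hard to climb. The forecaster expected the methyl group on C6 and the oxygen lone pairs to help, but it judged that they would trim the barrier only somewhat. The forecaster expected the two ends of the path to be close to balance, and it pictured the bridge as symmetric. It concluded that the transition state should be central. The forecaster reasoned that carbon-oxygen bridging would be looser than the partial carbon-carbon bond, so O1-C6 should be a little longer than C9-C5.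

Before any energy can be weighed, its terms must be fixed. What follows is electronic energy at ωB97M-V/def2-TZVP on geometries from B3LYP-D3(BJ)/def2-SVP in the gas phase wherever nothing else is named, with each barrier counted from the minimum at the reactant end of the path. How far apart do the two ends lie? The calculation finds a -4.2 kcal/mol reaction energy in electronic energy between the minima at the two ends of the path at ωB97M-V/def2-TZVP//B3LYP-D3(BJ)/def2-SVP in the gas phase. At this level the step is more downhill than the near balance that the forecaster expected of the two ends. How high is the way between them? The computed climb comes to a barrier of 93.6 kcal/mol in electronic energy above the minimum at the reactant end of the path at ωB97M-V/def2-TZVP//B3LYP-D3(BJ)/def2-SVP in the gas phase. The blind forecast of 58.0 kcal/mol for the barrier in electronic energy above the minimum at the reactant end of the path at ωB97M-V/def2-TZVP//B3LYP-D3(BJ)/def2-SVP in the gas phase came out 35.6 kcal/mol too low.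

Where do the atoms stand at the top of that climb? Take the new carbon-carbon bond. For scale, the optimised path has C9-C5 measuring 1.55 Å at the product end of the path and C9-C5 measuring 2.25 Å at the transition state. The forecast of 1.95 Å for C9-C5 came out 0.30 Å too short. The other new bond needs the same check, and here the path has O1-C6 measuring 1.41 Å at the product end of the path and O1-C6 measuring 2.06 Å at the transition state. The forecast of 2.05 Å for O1-C6 came out 0.01 Å too short, which counts as a hit. The guess that O1-C6 would be a little longer than C9-C5 does not hold: O1-C6 is the shorter at the transition state.

And the two bonds that break? The path opens with C6-C5 measuring 1.51 Å at the reactant end of the path and O1-C9 measuring 1.41 Å. It reaches C6-C5 measuring 1.97 Å at the transition state and O1-C9 measuring 2.13 Å.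

For what follows, by bond order is meant the Wiberg bond order in the IAO basis, by charge the IAO charge, at B3LYP-D3(BJ)/def2-SVP. How is charge shared among the four atoms? The oxygen and C6 begin with -0.38 e on O1 at the reactant end of the path and 0.02 e on C6. They arrive at -0.58 e on O1 at the transition state and 0.20 e on C6. The pair C5 and C9 opens with -0.27 e on C5 at the reactant end of the path and -0.03 e on C9. That pair reaches -0.33 e on C5 at the transition state and -0.12 e on C9.

What remains of each bond at the top? The bond order of C9-C5 at the transition state, 0.39, is larger than that of O1-C6, 0.27, and the bond order of C6-C5 at the transition state, 0.32, and that of O1-C9, 0.28, are about the same. How far has each bond travelled between its own two ends? C9-C5 has made 38% of its change in bond order at the transition state, and O1-C6 has made 26% of its change in bond order. C6-C5 has made 67% of its change in bond order, and O1-C9 has made 74% of its change in bond order. Is there any pause along the way? The path has a single stage. What single figure describes the balance of the four? The calculation reports a synchronicity of 0.75 at the transition state. The four forming and breaking bonds have made 51% of their change in bond order on average at the transition state. The blind forecast that the transition state would be central holds: the transition state is central.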